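Look at the bonds in this step, `c1ccccc1[C:2](N(c1c(cccc1)OC)C(CCl)=O)=[CH2:3].[C:8](F)(F)F>>N([C:2](c1ccccc1)[CH2:3][C:8](F)(F)F)(C(=O)CCl)c1ccccc1OC`: C3-C8 forms, and C3-C2 becomes single. As drawn, no bond breaks outright. What happens here is an attack of a carbon radical on the methylene end of a vinyl arene.

What sits on these atoms? C8 carries three fluorines and is the radical carbon. C3 is the methylene end, with two hydrogens. C2 carries a phenyl ring and a nitrogen, and that nitrogen bears a chloroacetyl group and a phenyl ring with an ortho methoxy group. In the product C2 has three bonds and holds the unpaired electron. Now you have questions to put. How close are C3 and C8 at the saddle? Has C3-C2 changed there? How high does the barrier lie, and where does the step finish?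

Take the geometry. The saddle point shows C3-C8 at 2.53 Å in the transition state and C3-C2 measuring 1.34 Å at the transition state. What do you compare those with? The drawn double bond between the same atoms gives C3-C2 measuring 1.33 Å in the path's first minimum. The product gives C3-C2 measuring 1.50 Å at the end of the path, beside C3-C8 measuring 1.52 Å at the product end of the path.

Now the energy. A neural network potential named OrbMol v2 gave energies and structures. For the energies, numbers mean gas-phase free energy (Grimme's treatment of low modes, 1 atm and 298 K), measured from the complex of both partners. What is the barrier? You get a barrier of 2.2 kcal/mol for this addition. And where does the step finish? Here the computation gives a reaction energy that comes to -42.4 kcal/mol from the first minimum to the last. The start is one located arrangement of the partners, in one conformer, which need not be the lowest. The potential approximates ωB97M-V in def2-TZVPD.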